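How high is the barrier of this step, `CC#[C-:3].BrC1=CCC[C:2]1=[O:8]>>CC#[C:3][C@:2]1([O-:8])CCC=C1Br`, and what does its transition state look like?

The forecaster's first thought on seeing these structures was that the reorganisation should be small: C2 would pyramidalise and the carbon-oxygen bond would lengthen. Let us read the drawing with that thought in mind. Partner A is `[C-:3]#CC`, which bears C3, and partner B is `[O:8]=[C:2]1CCC=C1Br`, which bears C2 and O8. C3 is the end carbon of the alkyne and carries the negative charge, and a methyl group stands at the other end of the triple bond. C2 is the carbonyl carbon of a five-membered ring and O8 is its oxygen. The ring carbon next to C2 bears the bromine and is part of the ring's double bond. The drawing shows C3-C2 as a new bond, and C2-O8 drops to a single bond, which leaves the negative charge on O8. As drawn, from left to right, this step is a 1,2-addition of a nucleophile to the carbonyl group of an unsaturated carbonyl compound.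

The forecaster reasoned that the bromine should make C2 more electrophilic through inductive withdrawal. It judged that the slim, linear carbon end should reach C2 with ease. The forecaster thought the carbanion stabilised enough to keep some barrier in place. The forecaster reasoned that the addition should be strongly downhill, since a localised carbanion would become a more stable alkoxide and a strong carbon-carbon bond would be made. It concluded that a downhill step of a polar anion onto a polarised carbonyl should have an early transition state, with the carbonyl only slightly bent. The forming bond at that point was expected to be clearly longer than a finished single bond. The forecaster argued that the free-energy barrier should arise mostly from bringing two molecules together and partly desolvating the anion. The electronic share of it was expected to be small.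

Now to the calculation, starting with the forming bond at the saddle point. The optimised structure has a C3-C2 distance of 2.29 Å at the transition state. The forecast of 2.30 Å for C3-C2 is 0.01 Å longer than the calculated value and counts as a hit. Next comes a C3-C2 distance of 1.50 Å at the product end of the path.

To follow the progress of the bonds we need a measure: bond orders are Wiberg bond orders in the IAO basis and charges are IAO charges, at B3LYP-D3(BJ)/ma-def2-SVP (with p functions on hydrogen). The transition state carries a C3-C2 bond order of 0.29 at the transition state and a C2-O8 bond order of 1.59. C3-C2 has made 30% of its change in bond order. Along the path the bonds change in one stage. The blind forecast that the transition state would be early holds: this is an early transition state.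

Turning to the charge, partner A has given up 0.29 e of charge at the transition state, and partner B has taken up 0.29 e of charge at the transition state.

Energies are the remaining question, and they need a convention: barriers are counted from the separated molecules; unless something else is named they are given in free energy (harmonic, 1 M), in a conductor-like polarizable continuum model of dimethyl sulfoxide, at ωB97X-D/def2-TZVP//B3LYP-D3(BJ)/ma-def2-SVP (with p functions on hydrogen); the geometries were optimised in that medium too. The frontier orbitals of the two partners come up here as well. The gap from the HOMO of partner B to the LUMO of partner A at B3LYP-D3(BJ)/ma-def2-SVP (with p functions on hydrogen), 7.8 eV, is larger than the gap from the HOMO of partner A to the LUMO of partner B at B3LYP-D3(BJ)/ma-def2-SVP (with p functions on hydrogen), 3.9 eV.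

For the two ends of the step, the calculation has a reaction energy in free energy (harmonic, 1 M) between the separate, relaxed molecules of the two sides at ωB97X-D/def2-TZVP//B3LYP-D3(BJ)/ma-def2-SVP (with p functions on hydrogen) in a conductor-like polarizable continuum model of dimethyl sulfoxide that comes to 0.6 kcal/mol. That leaves the height of the saddle point, your original question, and here the computed path has a 16.4 kcal/mol barrier in free energy (harmonic, 1 M) above the separated molecules at ωB97X-D/def2-TZVP//B3LYP-D3(BJ)/ma-def2-SVP (with p functions on hydrogen) in a conductor-like polarizable continuum model of dimethyl sulfoxide. The blind forecast of 7.0 kcal/mol for the barrier in free energy (harmonic, 1 M) above the separated molecules at ωB97X-D/def2-TZVP//B3LYP-D3(BJ)/ma-def2-SVP (with p functions on hydrogen) in a conductor-like polarizable continuum model of dimethyl sulfoxide lies 9.4 kcal/mol under the calculated value.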